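Notes to self on this step. Groups first, in `c1cccc(C[N:4]([C@H]2c3ccccc3C(=O)CC2)C)c1.C([CH2:2][Br:8])=C>>C=C[CH2:2][N@@+:4](C)(Cc1ccccc1)[C@@H]1CCC(=O)c2ccccc21.[Br-:8]`: N4 carries a methyl group, a benzyl group and a ring carbon of the substrate, and that ring carbon is bonded to a benzene ring. C2 is a methylene carbon between Br8 and a vinyl group. On the left both reactants are neutral; on the right N4 bears a positive charge and bromide a negative one. Two bonds change: N4-C2 forms and C2-Br8 breaks.

The step is an SN2 attack on an alkyl halide by a tertiary amine.

From these structures one would expect the lone pair on N4 to attack C2 from the back side and expel bromide. The forecaster reasoned that turning a neutral pair into an ion pair would push the barrier up. The vinyl group and a good leaving group should help. The forecaster thought the three groups on N4 would cost energy and keep the nitrogen from approaching closely. The forecaster judged these effects as a whole to arrive at its figure for the barrier. It expected C2-Br8 to be stretched beyond its normal length at the transition state. It expected N4-C2 to be nearly formed but long there.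

Now the saddle point itself. GFN2-xTB yielded charges and Wiberg bond orders. The optimised structure has 1.99 Å for N4-C2 and 2.61 Å for C2-Br8 at the transition state. Alongside those lengths come N4-C2 with a bond order of 0.36 and C2-Br8 with a bond order of 0.42. Two reference lengths for comparison: C2-Br8 at 1.96 Å at the reactant end of the path and N4-C2 at 1.53 Å at the product end. On the forming bond, the blind forecast of 2.10 Å for N4-C2 at the saddle came out 0.11 Å too long. The guess of 2.50 Å for C2-Br8 proved 0.11 Å too short.

Last question: how large is the barrier? Gas-phase electronic energy is meant, counted from the partners' complex, unless noted. Behind energies and geometries stands the neural network potential OrbMol v2. The computation gives a 34.0 kcal/mol barrier. The blind guess of 20.0 kcal/mol for the barrier lay 14.0 kcal/mol too low. One initial conformer lies behind the barrier. The potential stands in for ωB97M-V/def2-TZVPD.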